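`C[C:7](Cn1c(=O)c(F)cn([C@H]2C[C@H](O)[C@@H](CO)O2)c1=O)=[O:6].[IrH+:4]<-1<-2<-3<-4<-5(<-[c-]6(C)[c]1([c]4(C)[c]2([c]63C)C)C)[N:3](S(=O)(=O)C)CC[NH2:5]5`

The organic partner is a methyl ketone, with carbonyl carbon C7 and oxygen O6. Its methylene carbon is bonded to the ring nitrogen lying between both carbonyl carbons of a fluorine-bearing uracil ring, and the other ring nitrogen of that uracil carries a deoxyribose ring with its hydroxyl groups. Here is the step, with the iridium complex drawn beside the ketone: `C[C:7](Cn1c(=O)c(F)cn([C@H]2C[C@H](O)[C@@H](CO)O2)c1=O)=[O:6].[IrH+:4]<-1<-2<-3<-4<-5(<-[c-]6(C)[c]1([c]4(C)[c]2([c]63C)C)C)[N:3](S(=O)(=O)C)CC[NH2:5]5>>C[C@@H:7](Cn1c(=O)c(F)cn([C@H]2C[C@H](O)[C@@H](CO)O2)c1=O)[OH:6].[Ir+:4]<-1<-2<-3<-45(<-[c]6(C)[c-]4(C)[c]1([c]3(C)[c]26C)C)[NH:5]CC[N:3]5S(=O)(C)=O`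

OrbMol v2 (a neural network potential) produced both energies and geometries. Now to read the drawing. Arrows in the drawing mark ligand atoms that lend electrons to the metal, and neighbouring carbons with arrows are held side-on as one unit. The charges drawn on the metal and on its ring cancel, and the complex is neutral. In the starting complex Ir4 carries pentamethylcyclopentadienyl and a mesylated ethylenediamine. Hydrogen H4 sits on Ir4 and H5 sits on N5, while N3 carries the sulfonyl group, and a carbon chain joins N5 to N3. The two drawn molecules make up one complex at the start and at the end.

The step is the reduction of a carbonyl group by an iridium hydride and the amine bound beside it. In the drawing C7-H4 and O6-H5 form while Ir4-H4 and N5-H5 break.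

The drawing leaves some things open, and I want them written down. Does H4 still hold on to Ir4 at the top of the barrier, and where is H5 by then? How far does O6-C7 stretch along the way, and what happens to Ir4-N5 and Ir4-N3? How much energy does the whole thing cost, and which end sits deeper?

Now the shape along the path, starting with the hydride. In the starting form Ir4-H4 is 1.59 Å, at the top of the barrier 1.90 Å. C7-H4 is 1.22 Å at the top of the barrier and 1.10 Å in the final form. The hydride still bridges metal and carbon at the saddle point, nearer to carbon, while the proton is on the move. The angle Ir4-H4-C7 measures 152° at the top of the barrier.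

Next, the proton. In the starting form N5-H5 is 1.02 Å, at the top of the barrier 1.17 Å. O6-H5 is 0.97 Å in the final form. The saddle-point length of O6-H5 is left out, as the method fixes it less well.

On to the heavy atoms. O6-C7 passes from 1.21 Å in the starting form to 1.33 Å at the top of the barrier and to 1.42 Å in the final form. Ir4-N5 goes from 2.16 Å in the starting form to 2.09 Å at the top of the barrier and to 1.94 Å in the final form. In the starting form Ir4-N3 is 2.14 Å, at the top of the barrier 2.08 Å, in the final form 2.04 Å.

Last, the energies. OrbMol v2 was fitted to ωB97M-V/def2-TZVPD, and a small network trained at this level on similar steps corrected the electronic energies. Zero-point energy is not part of the electronic energies, and a hydrogen moves in this step. Values are gas-phase electronic energy, counted from the starting minimum. The step has to clear a 15.0 kcal/mol barrier. One arrangement and conformer of the partners was followed, and a lower one may exist. The second minimum sits 1.3 kcal/mol below the first. That leaves a return barrier of 16.3 kcal/mol.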